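`C[C:2](C)([CH3:1])[CH:8](O)[CH:3]=O`

Start at the middle of the starting material, where C8 carries a hydroxyl group and one hydrogen. On one side of C8 stands C3, the carbon of an aldehyde group, which bears its carbonyl oxygen and one hydrogen. On the other side stands C2, the quaternary centre of a tert-butyl group. One of the three methyl groups on C2 carries the label C1. Nothing in the drawing bears a formal charge. The reaction as drawn is `C[C:2](C)([CH3:1])[CH:8](O)[CH:3]=O>>C[C:2](C)=[CH:8]O.O=[CH:3][CH3:1]`. What is called its class here: steps of two public data sets, computed anew, whose bonds form, break and change in order between the same elements and in the same pattern as this one's.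

On the left stands one hydroxy aldehyde with six carbons; on the right stand two neutral molecules, with four carbons and two carbons. All the bond changes lie among the four carbons C1, C2, C3 and C8. C1-C3 forms. C2-C1 breaks. C8-C3 breaks. C2-C8 rises to a double bond. The bonds to oxygen and to hydrogen stay as they are drawn, on the hydroxyl group and on the aldehyde group alike. The two methyl groups without labels stay on C2 throughout. At the saddle point the reacting atoms form a ring of four atoms. The step delivers an enol and acetaldehyde. In the enol, the new double bond joins C2, with its two methyl groups, to C8, with its hydroxyl group and hydrogen. In acetaldehyde, C3 now bears the methyl carbon C1 beside its oxygen and hydrogen.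

On geometries from B3LYP-D3(BJ)/def2-SVP throughout: electronic energies in the gas phase, with barriers from the minimum at the reactant end of the path. At M06-2X/def2-TZVP this step's barrier is 81.7 kcal/mol, at ωB97M-V/def2-TZVP 81.9 kcal/mol: a move by +0.2 kcal/mol. For that change the class's median is +0.6 kcal/mol over 413 steps computed alike; eight of ten lie between -0.9 kcal/mol and +1.7 kcal/mol; this step lies inside that span. A next step of this class computed alike: its barrier at M06-2X/def2-TZVP plus the class's median, give or take 1.5 kcal/mol, is what to expect at ωB97M-V/def2-TZVP: it held in eight of ten or more of these steps. For this step too the sum came within the allowance: 82.3 kcal/mol, 0.4 kcal/mol from its barrier at ωB97M-V/def2-TZVP; taken as it is, the barrier at M06-2X/def2-TZVP misses that at ωB97M-V/def2-TZVP by 0.2 kcal/mol; this step is one of the 413 steps counted.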